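The question: follow the reaction `CO[B:1](OC)[C@@H:4]1[CH:6]=[CH:8][CH:9]=[C:3]1OC>>CO[B:1](OC)[C@:3]1(OC)[CH:4]=[CH:6][CH:8]=[CH:9]1` along its path from end to end, and state how high its barrier stands and where its transition state lies.

At the reactant end of the path the molecule is `CO[B:1](OC)[C@@H:4]1[CH:6]=[CH:8][CH:9]=[C:3]1OC`. The molecule holds a ring of five carbon atoms. Going round it, they are C3, C4, C6, C8 and C9. C4 is the saturated ring carbon: it carries one hydrogen and the boron atom B1, and B1 carries two methoxy groups. C3 is the neighbour of C4, bears a third methoxy group and is double-bonded to C9. The second double bond of the ring joins C6 and C8. Single bonds link C8 to C9, C4 to C6 and C3 to C4.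

On the right of the arrow, in `CO[B:1](OC)[C:3]1(OC)[CH:4]=[CH:6][CH:8]=[CH:9]1`, B1 stands on C3, and C4 carries its hydrogen alone. C3 is then bonded to B1, the methoxy oxygen, C4 and C9, and the double bonds of the ring lie at C4-C6 and C9-C8.

As drawn, from left to right, this step is a [1,5]-sigmatropic shift of a boryl group around a cyclopentadiene ring.

The drawing fixes what has to change. B1-C3 forms and B1-C4 breaks. In the ring, C4-C6 rises to a double bond and C9-C8 rises to a double bond, while C3-C9 drops to a single bond and C6-C8 drops to a single bond.

The energies are the business of the calculation. Throughout, unless something else is named, barriers are counted from the minimum at the reactant end of the path and given in electronic energy, in the gas phase, at B3LYP-D3(BJ)/def2-SVP. For the bonds, bond orders are Wiberg bond orders in the IAO basis.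

The atom to watch is B1, with its distances to C3 and C4. 24% of the way along the stretch of the path in which the bonds change, the electronic energy at B3LYP-D3(BJ)/def2-SVP in the gas phase lies 10.6 kcal/mol above the minimum at the reactant end of the path; B1-C3 measures 2.22 Å (bond order 0.11), B1-C4 measures 1.63 Å (0.82).

How high is the barrier? The calculation gives a barrier of 23.6 kcal/mol in electronic energy above the minimum at the reactant end of the path at B3LYP-D3(BJ)/def2-SVP in the gas phase. Beside it stands a barrier of 23.6 kcal/mol in electronic energy above the minimum at the reactant end of the path at ωB97M-V/def2-TZVP//B3LYP-D3(BJ)/def2-SVP in the gas phase.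

Where on the path does the transition state lie? The transition state is reached at 62% of the stretch of the path in which the bonds change. Judged by how far the bond changes have come at the transition state, 57% on average (under 40% early, over 60% late), the transition state is central; the per cent of the stretch says where it lies on the way, which is another measure. The path runs in one stage.

The two bonds at B1, B1-C3 and B1-C4, are the ones to read again. 74% of the way along the stretch of the path in which the bonds change, the electronic energy at B3LYP-D3(BJ)/def2-SVP in the gas phase lies 20.9 kcal/mol above the minimum at the reactant end of the path; B1-C3 measures 1.70 Å (bond order 0.69), B1-C4 measures 2.06 Å (0.22).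

The point at 74% of that stretch is not the path's end: its energy stands 6.3 kcal/mol above the minimum at the product end of the path. The step carries a 14.6 kcal/mol reaction energy in electronic energy between the minima at the two ends of the path at B3LYP-D3(BJ)/def2-SVP in the gas phase.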